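`C=C(/[C:9](O)=[C:4](\C)O)[NH:1]C`

What has to be made and broken at N1-C4 and C9-C4 in `C=C(/[C:9](O)=[C:4](\C)O)[NH:1]C>>C=C1[C-:9](O)[C@:4](C)(O)[N@@H+:1]1C`? The bonds that change in this step: a carbon-nitrogen bond forms and a carbon-carbon double bond becomes a single bond; the members of its class, steps that start from one molecule, drawn from a public data set and recomputed here, share this pattern. For the class it counts which bonds change and which of them share an atom, nothing else in the molecule; no member has more than 10 non-hydrogen atoms.

What are you looking at on the left? The reactant `C=C([NH:1]C)/[C:9](O)=[C:4](\C)O` is an open-chain diene with four carbons in a row: a methylene end, a carbon bearing the methylamino group, then C9, then C4. N1 is the nitrogen of that methylamino group, and it is a neutral nitrogen carrying one hydrogen and a methyl group. C9 carries a hydroxy group and is double-bonded to C4, which carries a methyl group and a hydroxy group of its own. Where does N1 have to reach? It has to reach C4, and two carbons stand between them in the chain: the one bearing the nitrogen, and C9.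

Now you join them. N1-C4 forms, and C9-C4 drops to a single bond. What is new in the product `C=C1[C-:9](O)[C@:4](C)(O)[N@@H+:1]1C`? It holds a four-membered ring of one nitrogen and three carbons. N1 now bears a formal positive charge and C9 a formal negative charge, and C4 now has four single bonds, one of them to N1. Does any atom leave? None does: the two structures are isomers.

Counted from the minimum at the reactant end of the path: electronic energies, gas phase, geometries from B3LYP-D3(BJ)/def2-SVP throughout. 56.2 kcal/mol at B3LYP-D3(BJ)/def2-SVP, 55.3 kcal/mol at ωB97M-V/def2-TZVP: this step's barrier moves by -0.9 kcal/mol between the two. That move has a median of -0.5 kcal/mol in its class (96 steps computed alike) and runs from -3.4 kcal/mol to +2.8 kcal/mol in eight of ten: this step lies inside that span. In the median the class hardly moves, by -0.5 kcal/mol: what matters is the allowance; for a next step computed alike expect the barrier at ωB97M-V/def2-TZVP within 3.3 kcal/mol of its barrier at B3LYP-D3(BJ)/def2-SVP plus the class's median: of the steps counted, eight of ten or more bear that out. If nothing is added, this step's barrier at B3LYP-D3(BJ)/def2-SVP is 0.9 kcal/mol off the one at ωB97M-V/def2-TZVP; once the median is added the distance is 0.4 kcal/mol (the sum: 55.7 kcal/mol): within the allowance. This step is one of the 96 steps counted.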